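Which bonds change when these two ketenes meet, in what order, and how high is the barrier on the way?

Good question, and we can start with no numbers at all. Look first at what the drawing gives you: `CC[C:1](C)=[C:7]=O` on one side and `O=[C:9]=[CH:2]Br` on the other. In the ketene with the ethyl group, C1 carries that ethyl group and a methyl group, and it is joined by a double bond to C7, which also holds a double bond to oxygen. In the other ketene, C2 carries a bromine atom and a hydrogen atom, and its double bond runs to C9, which holds the second oxygen. Each partner thus brings one substituted end carbon and one central carbon with its oxygen.

Now look at the product, `CC[C@@:1]1(C)[C:7](=O)[C@@H:2](Br)[C:9]1=O`. It holds a four-membered ring with two carbonyl groups opposite each other. Two bonds form, C1-C9 and C7-C2. C1-C7 drops to a single bond, and C2-C9 drops to a single bond. The ethyl and methyl groups stay on C1 and the bromine stays on C2.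

As drawn, from left to right, this step is a [2+2] cycloaddition of two ketenes to a cyclobutane-1,3-dione.

With only these structures in hand, what might you think happens? Here is how a forecaster reasoned from the structures alone. From the structures one would expect the two alkyl groups to make C1 the best nucleophile of the system. The forecaster reasoned that the bromine on C2 should make C9 the most electrophilic centre. It expected C1-C9 to change first, and it expected C7-C2 to close the ring only then. The forecaster pictured a pair of charges in between, and it thought that this pair would collapse as C7 meets C2. The forecaster concluded that the path would run in two stages, with a zwitterion-like region behind the saddle point. It judged that the transition state would sit near the middle of the path, with one bond partly made and the other not at all. The forecaster guessed a value for the barrier as well, and it reasoned from the favourable polarization of the ketenes.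

Keep those ideas in mind while we walk along the path. Two conventions come in before any number does. Unless something else is named, an energy here is an electronic energy at B3LYP-D3(BJ)/def2-SVP in the gas phase, and a barrier is counted from the complex of the two partners. Bond orders are Wiberg bond orders in the IAO basis.

The first thing to find is the top of the climb. Where on the path does it stand? The transition state lies at 31% of the stretch of the path in which the bonds change. The blind forecast that the transition state would be central does not hold: judged by how far the bond changes have come, the transition state is early.

How high is that top? The calculation puts the climb at an 11.9 kcal/mol barrier in electronic energy above the complex of the two partners at B3LYP-D3(BJ)/def2-SVP in the gas phase. Beside that value stands a 13.1 kcal/mol barrier in electronic energy above the complex of the two partners at ωB97M-V/def2-TZVP//B3LYP-D3(BJ)/def2-SVP in the gas phase. On the height itself, the blind forecast of 22.0 kcal/mol for the barrier in electronic energy above the complex of the two partners at B3LYP-D3(BJ)/def2-SVP in the gas phase came out 10.1 kcal/mol too high.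

Past the top, the atoms to watch are the ends of the two new bonds. Look at C1 and C9 on one hand and at C7 and C2 on the other, and read each length beside its bond order. 50% into the stretch of the path in which the bonds change, the electronic energy at B3LYP-D3(BJ)/def2-SVP in the gas phase stands at 8.2 kcal/mol above the complex of the two partners; C1-C9 is 1.59 Å long (bond order 0.83), C7-C2 is 2.27 Å long (0.41).

Do these two bonds change together or one after the other? A useful measure is the place on the path where each bond has reached the middle of its own change. C1-C9 is half changed at 24% of the stretch of the path in which the bonds change, and C7-C2 is half changed at 55% of that stretch. On the sequence, the blind forecast that C1-C9 would change before C7-C2 along the path holds: along the path C1-C9 changes before C7-C2. Concerning the overall form of the route, the forecast that the path would run in two stages does not hold: the path has a single stage.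

One more stop remains, and again the two new bonds are what to read. Set each length against the values you have just seen. 99% into the stretch of the path in which the bonds change, the electronic energy at B3LYP-D3(BJ)/def2-SVP in the gas phase stands at 12.1 kcal/mol below the complex of the two partners; C1-C9 is 1.54 Å long (bond order 0.90), C7-C2 is 1.64 Å long (0.85). At 99% of that stretch the path is not yet at its end: the energy there lies 15.0 kcal/mol above the minimum at the product end of the path. For the whole step the calculation gives a reaction energy in electronic energy between the minima at the two ends of the path at B3LYP-D3(BJ)/def2-SVP in the gas phase that comes to -27.1 kcal/mol.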